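`[Rh+2:4]<-1<-2<-3<-4([O:6]C(=[O:1])C)(<-[c-]5([c]4([c]1([c]3([c]52C)C)C)C)C)<-[n:5]1c(-c2ccnc[cH:3]2)ccnc1-c1ccccc1`

The methylated carbon ring stays on Rh4 on both sides of the step. N5 of the pyrimidine ring stays on Rh4 too, and O6 of the acetate keeps its place on the metal. The phenyl group and the pyridine ring sit on the pyrimidine ring in both forms. I write the step out before I go on. `[Rh+2:4]<-1<-2<-3<-4([O:6]C(=[O:1])C)(<-[c-]5([c]4([c]1([c]3([c]52C)C)C)C)C)<-[n:5]1c(-c2ccnc[cH:3]2)ccnc1-c1ccccc1>>[Rh+2:4]<-1<-2<-3<-4<-5(<-[O:6]=C([OH:1])C)([c:3]6c(ccnc6)-c6[n:5]5c(ncc6)-c5ccccc5)<-[c]5([c]1([c-]4(C)[c]2([c]35C)C)C)C`

Arrows in the drawing mark atoms through which ligands lend electrons to the metal, and neighbouring carbons with arrows are held side-on as one unit. I start with the left side and count what touches Rh4. The source of both energies and geometries is the neural network potential OrbMol v2. In the starting complex Rh4 holds pentamethylcyclopentadienyl and acetate. The pyrimidine ligand joins them through N5 alone. The phenyl group sits on the carbon between the pyrimidine nitrogens. The pyridine ring sits on the other carbon next to N5. I look for the labels on that pyridine ring. C3 is next to the carbon that joins the two rings, and H3 sits on it. O1 is the free oxygen of the acetate. By the drawing, Rh4-C3 and H3-O1 form, and C3-H3 breaks. In kind, the step is a metalation of an aromatic carbon by rhodium, with the proton passed to a bound carboxylate. I see what that builds: a new metal ring through Rh4, C3 and N5, with the two joining carbons inside it. The acetate ends as acetic acid, held through O6.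

The drawing leaves me with questions. How far from C3 does Rh4 start? Does H3 travel in a line between C3 and O1? Does O6 give way as C3 arrives? What angle does the new ring hold at Rh4? How tall is the barrier, and where does the step end? I take the shape first, point by point.

Rh4-C3 runs from 3.62 Å in the first minimum to 2.22 Å at the saddle and to 2.01 Å in the second minimum. I go on to the moving atom. In the first minimum C3-H3 is 1.08 Å, at the saddle point 1.29 Å. H3-O1 is 1.34 Å at the transition state and 0.98 Å in the second minimum. I check its path. The angle C3-H3-O1 is 169° at the transition state. I turn to the hold of the acetate. Rh4-O6 is 2.05 Å in the first minimum, 2.12 Å in the transition structure and 2.20 Å in the second minimum. I end the shape with the angles at the metal. At the transition state the angle N5-Rh4-C3 is 77°, in the second minimum 79°. The angle O6-Rh4-C3 is 94° at the saddle point.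

Before the energies, I fix what the count covers. Opening the carboxylate chelate comes before this step and is not in the barrier. OrbMol v2 approximates ωB97M-V/def2-TZVPD; a small network trained at this level on like steps corrected its electronic energies. The complex is a cation with one charge, treated without a counterion. The zero is the starting form, with gas-phase electronic energy. I read a 9.9 kcal/mol barrier for this step. The barrier is that of one starting conformer. The step ends 8.7 kcal/mol below its start. Zero-point energy is not part of the electronic energies, and a hydrogen moves in this step.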